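Notes to self, reading the drawing group by group: `CO[C@@:4]12[CH:8]=[CH:3][C@@H:5]([O:11][C:6]1=O)[CH:9]=[C:1]2SC>>CO[c:4]1[cH:8][cH:3][cH:5][cH:9][c:1]1SC.O=[C:6]=[O:11]`. C4 carries a methoxy group, and its neighbour C1 carries a methylthio group. C1 also has a drawn double bond to C9. C5 carries one hydrogen and O11, and C6 carries a carbonyl oxygen. As drawn, from left to right, this step is a retro-Diels-Alder loss of carbon dioxide from the bicyclic adduct of a 2-pyrone and an alkyne. The reactant is a bicycle with C4 and C5 as its bridgeheads. Three bridges of two atoms each join them: the alkene C8-C3, the alkene C1-C9 and the lactone link C6-O11. Two bonds break, C4-C6 and C5-O11, and that frees the lactone link as carbon dioxide, in which O11-C6 rises to a double bond and C6 keeps its carbonyl oxygen. The atoms C4, C8, C3, C5, C9 and C1 make up the new benzene ring of the other product, where C4-C8, C4-C1, C3-C5 and C5-C9 gain double-bond character. In that ring C4 bears the methoxy group, C1 the methylthio group and C5 its hydrogen. Both barriers count from the reactant at its lowest located minimum, at B3LYP-D3(BJ)/def2-SVP in the gas phase, with geometries and harmonic frequencies of that level; in this class one molecule passes through the saddle point. A barrier with zero-point energy is the electronic barrier plus the change in the energy that vibrations retain at absolute zero. The electronic barrier of this step, 11.4 kcal/mol, becomes 10.0 kcal/mol with zero-point energy: the correction amounts to -1.4 kcal/mol. 356 steps of the class are counted: their median correction is -1.7 kcal/mol, and four of five run from -1.9 kcal/mol to -1.5 kcal/mol; this step's correction lies over that range. For a further step of the class: its electronic barrier less 1.7 kcal/mol, margin 0.2 kcal/mol: enough in at least four of five counted steps. What the median correction gives here, 9.7 kcal/mol, misses the computed 10.0 kcal/mol by 0.3 kcal/mol: outside the margin.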